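`CC(C)(C)[C:8]1=[CH:4][C@@H:5]2[O:7][C:1](=O)[C@@:3]1(C(F)(F)F)[CH:10]=[CH:6]2>>O=[C:1]=[O:7].CC(C)(C)[c:8]1[c:3](C(F)(F)F)[cH:10][cH:6][cH:5][cH:4]1`

`O=[C:1]1[O:7][C@@H:5]2[CH:6]=[CH:10][C@@:3]1(C(F)(F)F)[C:8](C(F)(F)F)=[CH:4]2>>O=[C:1]=[O:7].FC(F)(F)[c:3]1[cH:10][cH:6][cH:5][cH:4][c:8]1C(F)(F)F`

One class holds both reactions shown: taken from left to right as drawn, either one is a retro-Diels-Alder loss of carbon dioxide from the bicyclic adduct of a 2-pyrone and an alkyne.

The two structures differ at one atom: C8 carries a tert-butyl group in the tert-butyl member and a trifluoromethyl group in the trifluoromethyl member. On the left-hand side of each reaction stands one molecule, a bicyclic lactone whose bridgehead carbons C3 and C5 are joined by three two-atom bridges: C8 and C4, linked by a double bond; C10 and C6, linked by a double bond; and the ester bridge of C1 and O7. On the right-hand side stand two molecules: carbon dioxide, built from C1, O7 and the carbonyl oxygen on C1, and a benzene ring of C3, C8, C4, C5, C6 and C10. Two bonds break in both reactions, C3-C1 and C5-O7, and no new bond joins atoms that are unbonded on the left-hand side. O7-C1 rises to a double bond. C3-C10, C3-C8, C6-C5 and C5-C4 gain double-bond character. C8-C4 and C10-C6, drawn double on the left-hand side, are ring bonds of the benzene on the right-hand side. The varied group stands on C8 on both sides. On the left-hand side, C8 is bonded to C3, an end of the breaking bond C3-C1, and to C4, whose neighbour C5 is an end of the breaking bond C5-O7. On the right-hand side, C8 is the ring carbon beside C3.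

Reaction energies are ranked with their signs, the more negative being the lower, and not ranked at 1.0 kcal/mol or less apart; one definition serves both members: right-hand side less left-hand side, taken between the separate, relaxed molecules of the two sides; the level B3LYP-D3(BJ)/def2-SVP and electronic energy are common to the four reaction energies; the same structures, those optimised in the gas phase, are used in both media.

The tert-butyl member's reaction energy in the gas phase amounts to -46.2 kcal/mol, the trifluoromethyl member's to -50.4 kcal/mol; the trifluoromethyl member's reaction energy is the lower of the two, by 4.2 kcal/mol.

In a conductor-like polarizable continuum model of toluene, -44.7 kcal/mol is computed as the reaction energy of the tert-butyl member, -48.9 kcal/mol as that of the trifluoromethyl member; the trifluoromethyl member's reaction energy is the lower of the two, by 4.2 kcal/mol.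

On paper, the trifluoromethyl member's reaction forwards and the tert-butyl member's backwards add up to an exchange, whose energy is the trifluoromethyl member's reaction energy less the tert-butyl member's.

Between the gas phase and the conductor-like model of toluene the shifts in reaction energy are +1.5 kcal/mol for the tert-butyl member, +1.5 kcal/mol for the trifluoromethyl member: the difference stays at -4.2 kcal/mol, the same to the tenth.

In this class, where 326 pairs of 245 reactions are counted, a pair's difference changes by a median of 0.1 kcal/mol, against 1.6 kcal/mol for a reaction energy alone, both as sizes; in eight pairs out of ten the change is 0.3 kcal/mol or less; ranking is possible in the gas phase for 247 pairs: in the conductor-like model of toluene the ranking comes out the same in 239, opposite in none, too close to call in 8; that count includes this pair.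

In the case of one more pair from this class, estimate the difference in the conductor-like model of toluene by the one in the gas phase; eight times out of ten the two lie within 0.3 kcal/mol; in 239 of the 247 ranked pairs the lower member stays the same; the 0.1 kcal/mol of a difference compares with 1.6 kcal/mol for a reaction energy on its own: at least double; the 0.3 kcal/mol reflects how the differences scatter, not how accurate the continuum model is.

In this pair the difference is the same to the tenth at both settings, within the rule's 0.3 kcal/mol; in the gas phase as in the conductor-like model of toluene, the lower reaction energy belongs to the trifluoromethyl member.

How often such an estimate holds was counted on some computed cases of the class; for further cases it may hold less often.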